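The two reactants are `[O:3]=[CH2:7]` and `C=[C:6](C)[O:4]N(C)C`, and the product is `C=[C:6](C)[O:3][CH2:7][O:4]N(C)C`. In the second reactant C6 is an alkene carbon that carries a methyl group, a terminal methylene group and the oxygen O4. O4 in turn is bonded to the nitrogen of a dimethylamino group. In the first reactant the carbonyl carbon C7 bears only hydrogens and is doubly bonded to O3. In the product the unit of C7 and O3 stands between C6 and O4. C7-O4 forms, C6-O3 forms, and C6-O4 breaks, while C7-O3 drops to a single bond. The carbon-carbon double bond at C6 is drawn unchanged on both sides. At the transition state the reacting atoms C6, O4, C7 and O3 make up a ring of four atoms.

From the structures alone a forecaster reasoned as follows. The forecaster judged the exchange of one oxygen for another at an alkene carbon to be costly in a four-membered arrangement. It reasoned that the nitrogen next to O4 should make this oxygen a good nucleophile, and that C7 should be a very good electrophile. O4 was therefore expected to reach C7 before O3 reaches C6. The forecaster pictured negative charge gathering on O3 and cationic character growing at C6, which would weaken the bond from C6 to O4. The forecaster thought the methyl and methylene groups on C6 would stabilise that cationic character. The transition state was expected to sit midway in the overall change. The forecaster pictured a second phase beyond it, in which the exchange of oxygens at C6 would be completed. The forecaster thought the barrier would be lowered by the match of nucleophile and electrophile.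

For everything that comes now, the level is B3LYP-D3(BJ)/def2-SVP in the gas phase and the energies are given in electronic energy, unless something else is named; a barrier is counted from the complex of the two partners. In what concerns the bonds, by bond order is meant the Wiberg bond order in the IAO basis, by charge the IAO charge. What is there to look at in the four-membered arrangement near the reactant end of the path? The three distances around O4 and C6 are the ones to read: 25% into the stretch of the path in which the bonds change, the electronic energy at B3LYP-D3(BJ)/def2-SVP in the gas phase stands at 33.7 kcal/mol above the complex of the two partners; C7-O4 is 1.90 Å long (bond order 0.24), C6-O3 is 2.29 Å long (0.03), C6-O4 is 1.48 Å long (0.90). Where on the path does the top of the climb lie? The transition state lies at 56% of the stretch of the path in which the bonds change. On its position: the blind forecast that the transition state would be central holds: judged by how far the bond changes have come, the transition state is central. For the two new bonds to oxygen at that point, C7-O4 is further along than C6-O3 at the transition state. As to the sequence along the whole path, the blind forecast that C7-O4 would change before C6-O3 along the path has the numbers leaning in its favour: they put C7-O4 ahead, though not by enough on every measure for a firm call. The height of the saddle point comes next, and the calculation finds a barrier of 62.6 kcal/mol in electronic energy above the complex of the two partners at B3LYP-D3(BJ)/def2-SVP in the gas phase. A single-point energy on the same geometry yields a barrier of 61.7 kcal/mol in electronic energy above the complex of the two partners at ωB97M-V/def2-TZVP//B3LYP-D3(BJ)/def2-SVP in the gas phase. The blind forecast of 35.0 kcal/mol for the barrier in electronic energy above the complex of the two partners at B3LYP-D3(BJ)/def2-SVP in the gas phase came out 27.6 kcal/mol too low. What remains to inspect is the product end, where the same three distances are read again: 98% into the stretch of the path in which the bonds change, the electronic energy at B3LYP-D3(BJ)/def2-SVP in the gas phase stands at 12.4 kcal/mol above the complex of the two partners; C7-O4 is 1.41 Å long (bond order 0.95), C6-O3 is 1.46 Å long (0.93), C6-O4 is 2.21 Å long (0.04). Concerning the shape of the path, the blind forecast that the path would run in two stages does not hold: the path runs in one stage.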